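Groups first, reading them off the drawing: `C[N+:4](=[CH2:1])[C-:8](C#N)[C:5](CC#N)=[O:2]>>C[N:4]1[CH2:1][O:2][C:5](CC#N)=[C:8]1C#N`. The step drawn here, read from left to right, is a ring closure of an acyl azomethine ylide to a 4-oxazoline.

The left side is one open-chain molecule with two cyano groups and formal charges of opposite sign on neighbouring atoms. N4 carries the positive charge and a methyl group, and it is double-bonded to C1, a bare methylene end. C8 carries the negative charge and one of the cyano groups. C5 is a ketone carbon bearing a cyanomethyl group, with O2 as its carbonyl oxygen, and that cyanomethyl group holds the second cyano group. The right side is again one molecule, a five-membered ring with one oxygen and one nitrogen in it, and its drawing shows zero formal charges.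

The one new bond is C1-O2, joining the methylene end to the carbonyl oxygen. O2 has one carbon partner on the left and two on the right, C5 and C1. N4-C1 drops to a single bond. C5-O2 drops to a single bond as well. C8-C5 rises to a double bond. On the right, N4 is a neutral ring nitrogen and C8 is an alkene carbon.

Each reaction energy is the difference between the reactant and the product, each at its lowest located minimum: what the product side has, less what the reactant side has; the geometries, the harmonic frequencies and the energies all come from one level, B3LYP-D3(BJ)/def2-SVP in the gas phase; in this class one molecule becomes another; each species counts as an ideal gas at 1 atm, 298.15 K; what is called the entropy term is minus the temperature times the change of entropy: plus where entropy is lost, minus where it is gained. This step's reaction energy: -0.4 kcal/mol in electronic energy, 1.0 kcal/mol in free energy; the correction is +1.4 kcal/mol. By itself the entropy term is +0.8 kcal/mol: no molecule is gained or lost, so almost none of the free motion becomes vibration, or vibration free motion; beside the entropy term stands +0.6 kcal/mol of zero-point energy and thermal enthalpy. Class aside, over 17,607 computed steps in which one molecule becomes another, none larger than 26 non-hydrogen atoms, the corrections have their median at +0.1 kcal/mol; -1.6 kcal/mol to +3.1 kcal/mol holds four in five; without a class to go by, the rule by the count of molecules gives the estimate: the electronic reaction energy itself, with a margin of 3.0 kcal/mol. In this class by itself 55 steps are counted: a median correction of +1.3 kcal/mol, with four in five from +0.8 kcal/mol to +1.8 kcal/mol; this step lies inside that range. Knowing the class sharpens the estimate: add 1.3 kcal/mol to the electronic reaction energy of a further step to reach the one in free energy, margin 0.5 kcal/mol, and at least four in five of the counted corrections lie that near the median; neither margin says how accurate a reaction energy is at this level: each measures the spread of the correction. On this step the rule by the count of molecules adds nothing: -0.4 kcal/mol against 1.0 kcal/mol computed, 1.4 kcal/mol apart, inside the count's margin of 3.0 kcal/mol. By the class's rule the estimate is -0.4 kcal/mol plus 1.3 kcal/mol, or 0.9 kcal/mol: a gap of 0.1 kcal/mol to the computed 1.0 kcal/mol, inside that rule's margin of 0.5 kcal/mol; on this step the class's rule is the closer of the two. This step's electronic reaction energy is better taken from ωB97M-V/def2-TZVP, which on the same geometries gives -5.8 kcal/mol. In free energy that makes -4.4 kcal/mol, which is downhill, not uphill.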